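`C[N-:4][N+:7]#[C:6]c1ccc(C#N)cc1.COC(=O)[C:3]#[N:8]`

Which bonds have to be made here, and which broken, among C6, N8, N4 and C3? Read them off the reaction as drawn: `C[N-:4][N+:7]#[C:6]c1ccc(C#N)cc1.COC(=O)[C:3]#[N:8]>>COC(=O)[c:3]1[n:4](C)[n:7][c:6](-c2ccc(C#N)cc2)[n:8]1`. As drawn, from left to right, this step is a 1,3-dipolar cycloaddition of a nitrile imine to a cyano group.

Take the left side, where you have two molecules. One is the nitrile imine: N4 carries a methyl group and the formal negative charge, N7 carries the formal positive charge, and N7 is joined to C6 by a triple bond. C6 bears a benzene ring, and that ring has a cyano group of its own at the position opposite C6. The other molecule is methyl cyanoformate, where C3 is triply bonded to N8 and also bears the carbonyl carbon of a methyl ester group.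

And the right side? You have one molecule, a triazole: a five-membered ring of C3, N4, N7, C6 and N8, with three nitrogens and two carbons, and no formal charge anywhere. What is new there? Two bonds form: C6-N8 joins the carbon end of the nitrile imine to the nitrogen of the reacting cyano group, and N4-C3 joins the nitrogen end to that group's carbon. What is gone? The drawing has no bond between these atoms that breaks. C6-N7 and N8-C3, each triple on the left, are ring bonds on the right. N7 and N8 bear no substituent in the ring.

One set of geometries, optimised at B3LYP-D3(BJ)/def2-SVP, serves both levels; a reaction energy is the difference between the separate, relaxed molecules of the two sides; electronic energies in the gas phase are used throughout. For this step the calculation gives a reaction energy of -88.9 kcal/mol at B3LYP/def2-SVP and of -95.4 kcal/mol at B3LYP-D3(BJ)/def2-SVP: a shift of -6.5 kcal/mol. In this class, with 76 steps counted, the median shift is -6.4 kcal/mol and eight of ten fall between -7.6 kcal/mol and -4.6 kcal/mol; among those counted, this step lies inside that span. On a further step of the class, its reaction energy at B3LYP/def2-SVP less 6.4 kcal/mol stands for the one at B3LYP-D3(BJ)/def2-SVP, with a margin of 1.8 kcal/mol, as far as that span reaches from the median; the margin is on the shift between the two levels alone, not on how accurate either level is. On this step: -88.9 kcal/mol less 6.4 kcal/mol gives -95.3 kcal/mol; the value computed at B3LYP-D3(BJ)/def2-SVP is -95.4 kcal/mol, 0.1 kcal/mol away, inside the margin; if the 6.4 kcal/mol is left out, the gap comes to 6.5 kcal/mol.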